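Take a look at the reaction as drawn, and read it with me: `CC/[CH:7]=[CH:8]/C(=[OH+])[C:2](C(F)(F)F)=[CH2:3]>>CC[C@@H:7]1[CH2:3][C+:2](C(F)(F)F)C(O)=[CH:8]1`. Start on the left, with the atoms that carry labels. C2 bears the trifluoromethyl group and is joined by a double bond to C3, a methylene end. C7 bears an ethyl group and one hydrogen, and it is joined by a double bond to C8, which carries one hydrogen too. Between C2 and C8 you find an unlabelled carbon; call it the central carbon. It holds a doubly bonded oxygen, and that oxygen has a hydrogen on it and the plus sign. So the cation has two carbon-carbon double bonds, one on each side of the central carbon, and their outer ends are C3 and C7.

Now the right side. The drawn product holds a five-membered ring. C3-C7 forms, and it is the one new bond in the drawing. C3-C2 drops to a single bond, and C8-C7 drops to a single bond. The central carbon now carries a hydroxyl group and a double bond to C8. The plus sign is drawn on C2, the carbon with the trifluoromethyl group. C3 keeps its two hydrogens and stands in the ring between C7 and C2. C7 keeps its ethyl group and is drawn as a stereocentre.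

As drawn, from left to right, this step is a Nazarov cyclisation. Along the path the bonds change in one stage.

Two conventions come next. Unless something else is named, an energy here is an electronic energy at B3LYP-D3(BJ)/def2-SVP in the gas phase, and a barrier is counted from the minimum at the reactant end of the path. Bond orders are Wiberg bond orders in the IAO basis and charges are IAO charges.

Now keep your eye on C3 and C7, the pair that ends up bonded. At 4% of the stretch of the path in which the bonds change the electronic energy at B3LYP-D3(BJ)/def2-SVP in the gas phase is 10.8 kcal/mol above the minimum at the reactant end of the path, with C3-C7 at 2.65 Å (bond order 0.08).

Where does the transition state lie? The transition state lies at 56% of the stretch of the path in which the bonds change.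

How high is the climb to it? The calculation gives a 21.7 kcal/mol barrier in electronic energy above the minimum at the reactant end of the path at B3LYP-D3(BJ)/def2-SVP in the gas phase. Next to it stands a 20.9 kcal/mol barrier in electronic energy above the minimum at the reactant end of the path at ωB97M-V/def2-TZVP//B3LYP-D3(BJ)/def2-SVP in the gas phase.

How far has the bond change come at that saddle point? Judged by how far the bond change has come at the transition state, 47% (under 40% early, over 60% late), the transition state is central; the per cent of the stretch says where it lies on the way, which is another measure.

And where along the stretch does C3-C7 reach the midpoint of its change? C3-C7 reaches half of its change at 58% of the stretch of the path in which the bonds change.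

Now look at C3 and C7 once more, past the saddle point. At 74% of the stretch of the path in which the bonds change the electronic energy at B3LYP-D3(BJ)/def2-SVP in the gas phase is 16.9 kcal/mol above the minimum at the reactant end of the path, with C3-C7 at 1.76 Å (bond order 0.77). The point at 74% of that stretch is not the path's end: its energy stands 11.9 kcal/mol above the minimum at the product end of the path. Over the whole path, the calculation finds a reaction energy in electronic energy between the minima at the two ends of the path at B3LYP-D3(BJ)/def2-SVP in the gas phase that comes to 5.0 kcal/mol.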